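I start at the reactant end, with the molecule as drawn: `CO[C:8]1=[CH:2][C:6](=O)[C@H:7]1OC(C)=O`. I read the ring. C8, C2, C6 and C7 close a four-membered ring. C8 carries the methoxy group. C2 carries one hydrogen. C6 is the ketone carbon, with its oxygen outside the ring. C7 carries one hydrogen and the acetate group, and it is the stereocentre. The double bond of the ring joins C8 and C2.

Now the step as drawn: `CO[C:8]1=[CH:2][C:6](=O)[C@H:7]1OC(C)=O>>CO/[C:8]([CH:2]=[C:6]=O)=[CH:7]\OC(C)=O`. The step drawn here, read from left to right, is an electrocyclic ring opening of a cyclobutenone to a vinylketene.

I go through the bonds one by one. C6-C7 breaks. One bond breaks here, and none forms. C6-C2 rises to a double bond. C8-C7 rises to a double bond. C2-C8 drops to a single bond. On the right, the ring is gone. C6 stands between C2 and its oxygen, with a double bond on each side. C8 and C7 are joined by a double bond, with the methoxy group on C8 and the acetate group on C7.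

That makes four bonds to watch and one path to walk. I write down what I need to know. How high is the barrier? Where on the path does the transition state lie? How long is C6-C7 at the points where I stop? How many stages does the path have? Where does the product end stand against the reactant end?

I fix the terms now: energies are given in electronic energy at B3LYP-D3(BJ)/def2-SVP in the gas phase, unless something else is named, and a barrier is counted from the minimum at the reactant end of the path. One more term: bond orders are Wiberg bond orders in the IAO basis.

I take C6-C7 as my gauge, the one bond that breaks. My opening stop lies on the climb. 49% into the stretch of the path in which the bonds change, the electronic energy at B3LYP-D3(BJ)/def2-SVP in the gas phase stands at 20.3 kcal/mol above the minimum at the reactant end of the path; C6-C7 is 2.02 Å long (bond order 0.53).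

Now the count of stages. The path has a single stage.

Next I ask where C6-C7 gets through the middle of its change. C6-C7 reaches half of its change at 54% of the stretch of the path in which the bonds change.

Now the top of the path. The transition state lies at 60% of that stretch. The climb to it comes out as a 21.9 kcal/mol barrier in electronic energy above the minimum at the reactant end of the path at B3LYP-D3(BJ)/def2-SVP in the gas phase. Beside that stands a 25.9 kcal/mol barrier in electronic energy above the minimum at the reactant end of the path at ωB97M-V/def2-TZVP//B3LYP-D3(BJ)/def2-SVP in the gas phase. What kind of transition state is this? Judged by how far the bond changes have come, the transition state is late.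

I keep walking toward the product side and look at C6-C7 once more. 74% into the stretch of the path in which the bonds change, the electronic energy at B3LYP-D3(BJ)/def2-SVP in the gas phase stands at 19.4 kcal/mol above the minimum at the reactant end of the path; C6-C7 is 2.33 Å long (bond order 0.19). The point at 74% of that stretch is not the path's end: its energy stands 13.6 kcal/mol above the minimum at the product end of the path. The step carries a 5.8 kcal/mol reaction energy in electronic energy between the minima at the two ends of the path at B3LYP-D3(BJ)/def2-SVP in the gas phase.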